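Notes to self on the cycloaddition of `[CH2:6]=[CH:4][C:3](=[CH2:2])OC` with `CO/[CH:9]=[CH:8]/[N+](=O)[O-]`. Start from the drawing. In the diene a methoxy group sits on C3, an inner carbon; the two ends, C2 and C6, are plain methylene carbons, and C4 carries one hydrogen. In the alkene partner C8 bears the nitro group and C9 bears a methoxy group. C6-C8 forms and C2-C9 forms, which closes the ring of `CO[C:3]1=[CH:4][CH2:6][C@@H:8]([N+](=O)[O-])[C@H:9](OC)[CH2:2]1`. Inside the old diene, C4-C3 rises to a double bond, while C6-C4 drops to a single bond and C3-C2 drops to a single bond. C8-C9 drops to a single bond as well. At the transition state the reacting atoms form a ring of six atoms, and the approach is endo.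

What would one expect with no computer at hand? The forecaster reasoned, mistakenly, that the methoxy group on C3 makes C6 the more nucleophilic end of the diene; that end is in fact C2. It reasoned, also mistakenly, that the nitro group makes C8 the electrophilic carbon, when that carbon is in fact C9, and from these premises it concluded that the new bonds should pair matched ends and keep the climb moderate. The forecaster thought that the methoxy group on C9 would blunt the alkene's reactivity and push the barrier up somewhat. For the reaction energy, the forecaster argued that trading two pi bonds for two sigma bonds should release a lot of energy, and it expected a slight reduction from the lost push-pull conjugation of the alkene.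

Convention before any number: barriers are counted from the separated molecules; unless something else is named they are given in electronic energy, in the gas phase, at ωB97M-V/def2-TZVP//B3LYP-D3(BJ)/def2-SVP. For this saddle point the calculation gives a barrier in electronic energy above the separated molecules at ωB97M-V/def2-TZVP//B3LYP-D3(BJ)/def2-SVP in the gas phase that comes to 18.9 kcal/mol. The blind forecast of 17.0 kcal/mol for the barrier in electronic energy above the separated molecules at ωB97M-V/def2-TZVP//B3LYP-D3(BJ)/def2-SVP in the gas phase lies 1.9 kcal/mol under the calculated value and counts as a hit. On the energy of the whole step: the blind forecast of -38.0 kcal/mol for the reaction energy in electronic energy between the separate, relaxed molecules of the two sides at ωB97M-V/def2-TZVP//B3LYP-D3(BJ)/def2-SVP in the gas phase lies 7.9 kcal/mol over the calculated value.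

Now the kinds of energy, one after another. With vibrations at absolute zero included there is a barrier in electronic energy with zero-point energy above the separated molecules at ωB97M-V/def2-TZVP//B3LYP-D3(BJ)/def2-SVP in the gas phase that comes to 19.9 kcal/mol. Next, going from electronic energy to enthalpy at B3LYP-D3(BJ)/def2-SVP in the gas phase moves the barrier, counted from the separated molecules, by 0.4 kcal/mol, which counts as about the same. The free energy of activation is the free-energy difference between the saddle point and the chosen starting point, with thermal and entropy terms counted in at a stated standard state. In the harmonic treatment one finds a barrier in free energy (harmonic, 1 atm) above the separated molecules at ωB97M-V/def2-TZVP//B3LYP-D3(BJ)/def2-SVP in the gas phase that comes to 33.4 kcal/mol. Treating the low modes differently leaves a barrier in free energy (low modes after Grimme, 1 atm) above the separated molecules at ωB97M-V/def2-TZVP//B3LYP-D3(BJ)/def2-SVP in the gas phase that comes to 34.0 kcal/mol. Changing the standard state as well leads to a barrier in free energy (low modes after Grimme, 1 M) above the separated molecules at ωB97M-V/def2-TZVP//B3LYP-D3(BJ)/def2-SVP in the gas phase that comes to 32.1 kcal/mol.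

Last, the same geometries at other levels: on the geometries optimised at B3LYP-D3(BJ)/def2-SVP, the saddle point's and those of the minima on both sides, the barrier in electronic energy above the separated molecules in the gas phase comes to 11.5 kcal/mol at B3LYP-D3(BJ)/def2-SVP, 21.3 kcal/mol at B3LYP/6-31G(d), 18.4 kcal/mol at M06-2X/def2-TZVP, 10.3 kcal/mol at PBE0-D3(BJ)/def2-SVP and 18.9 kcal/mol at ωB97M-V/def2-TZVP.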